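The step as drawn is `C[N+:8](C)([O-:5])[CH2:2][C:6]#[C:3]c1cc(F)cc(F)c1>>C[N:8](C)[O:5][C:3](c1cc(F)cc(F)c1)=[C:6]=[CH2:2]`. On the left, N8 carries a formal positive charge, two methyl groups, the negatively charged oxygen O5 and the methylene carbon C2. C2 is joined to C6, and C6 is triply bonded to C3. C3 bears a phenyl ring with two fluorine atoms.

As drawn, from left to right, this step is a [2,3] shift of propargylamine N-oxides to O-allenyl hydroxylamines.

Which bonds have to change? On the right, O5 stands on C3 and remains on N8, while C2 has parted from N8. So C3-O5 forms and C2-N8 breaks. The carbon chain is rebuilt as well: C6-C2 rises to a double bond and C3-C6 drops to a double bond. C3, C6 and C2 now make up the allene unit, and the formal charges are gone.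

How far apart are the reacting atoms at the saddle point? The path begins with a C2-N8 distance of 1.54 Å at the reactant end of the path. The saddle point has 2.17 Å for C3-O5 and 2.01 Å for C2-N8 at the transition state. The path closes with a C3-O5 distance of 1.38 Å at the product end of the path.

How far has each bond come in terms of bonding? Here, charges are IAO charges and bond orders are Wiberg bond orders in the IAO basis, at B3LYP-D3(BJ)/def2-SVP. The two drawn bonds appear as C3-O5 with a bond order of 0.26 at the transition state and C2-N8 with a bond order of 0.46. C3-O5 has made 25% of its change in bond order, and C2-N8 has made 48% of its change in bond order.

Which of the two has come further? C2-N8 is further along than C3-O5 at the transition state.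

Where between reactant and product does this point lie? The transition state is early, and on average the two forming and breaking bonds stand at 36% of their change in bond order at the transition state.

What happens to the charge on the oxygen as it reaches for C3? The calculation has a charge of -0.70 e on O5 at the reactant end of the path, and then a charge of -0.50 e on O5 at the transition state. The carbon under attack shows a charge of -0.03 e on C3 at the reactant end of the path, and then a charge of 0.05 e on C3 at the transition state.

How high is the climb to the saddle point? For the energies, unless the sentence names something else, read every energy as electronic energy at B3LYP-D3(BJ)/def2-TZVP on geometries from B3LYP-D3(BJ)/def2-SVP in the gas phase and every barrier as measured from the reactant at its lowest located minimum. The calculation gives a 15.3 kcal/mol barrier in electronic energy above the reactant at its lowest located minimum at B3LYP-D3(BJ)/def2-TZVP//B3LYP-D3(BJ)/def2-SVP in the gas phase.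

Where does the step end? Its end point comes with a -14.4 kcal/mol reaction energy in electronic energy between the reactant and the product, each at its lowest located minimum at B3LYP-D3(BJ)/def2-TZVP//B3LYP-D3(BJ)/def2-SVP in the gas phase.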